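`CO[C:2]1=[C:8](N(C)C(C)=O)[C@H:6]2CC[C@@H:7]1[C:3]2=[O:1]`

How long are the two bonds that tie the carbonyl carbon C3 into its bicycle when this step reaches its saddle point? The step is drawn as `CO[C:2]1=[C:8](N(C)C(C)=O)[C@H:6]2CC[C@@H:7]1[C:3]2=[O:1]>>CO[C:2]1=[CH:7]CC[CH:6]=[C:8]1N(C)C(C)=O.[C-:3]#[O+:1]`. The step drawn here, read from left to right, is a cheletropic loss of carbon monoxide from a cyclic ketone to a diene. The reactant is a six-membered carbocycle spanned by a one-carbon carbonyl bridge. The bridge atom C3 carries O1 and is bonded to the bridgeheads C6 and C7. On one side of the bridge, C8 and C2 share the ring double bond; on the other lie two methylene groups. C2 holds a methoxy group, and C8 holds an amide nitrogen bearing methyl and acetyl groups. Two bonds must break, C6-C3 and C7-C3. C6-C8 and C2-C7 rise to double bonds, C3-O1 rises to a triple bond, and C8-C2 drops to a single bond. C3 and O1 leave as carbon monoxide.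

The bridgeheads have different neighbours: C6 stands next to the amide-bearing C8, and C7 next to the methoxy-bearing C2. How do their bonds to C3 compare at the saddle point? The optimised reactant has a C6-C3 distance of 1.54 Å at the reactant end of the path and a C7-C3 distance of 1.55 Å. At the saddle point, C6-C3 at the transition state, 2.05 Å, is shorter than C7-C3, 2.11 Å. How far have these bonds changed? By bond order is meant the Wiberg bond order in the IAO basis, by charge the IAO charge, at B3LYP-D3(BJ)/def2-SVP. The bond order of C6-C3 at the transition state, 0.43, and that of C7-C3, 0.40, are about the same. The two breaking bonds have made 55% of their change in bond order on average at the transition state, and the saddle point is central. The path runs in one stage.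

What has become of the ring bonds at this point? The structure has a bond order of 1.33 for C6-C8 at the transition state and a bond order of 1.33 for C2-C7, beside a bond order of 1.29 for C8-C2. The carbonyl group has a bond order of 2.20 for C3-O1. For C3, the calculation pairs 0.39 e on C3 at the reactant end of the path with 0.18 e on C3 at the transition state.

How high is this saddle point? What follows is electronic energy at ωB97X-D/def2-TZVP on geometries from B3LYP-D3(BJ)/def2-SVP in the gas phase, with each barrier counted from the minimum at the reactant end of the path, wherever nothing else is named. The calculation gives a barrier that comes to 37.5 kcal/mol above the minimum at the reactant end of the path, in electronic energy at ωB97X-D/def2-TZVP//B3LYP-D3(BJ)/def2-SVP in the gas phase. Where does the step end? The diene and carbon monoxide stand at a reaction energy of 3.9 kcal/mol between the minima at the two ends of the path, in electronic energy at ωB97X-D/def2-TZVP//B3LYP-D3(BJ)/def2-SVP in the gas phase. On the same geometries the more reliable ωB97M-V/def2-TZVP gives this step a reaction energy of +0.4 kcal/mol.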